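How far can the median of a class stand in for one of its members? One reaction serves as the test, and its structures come before anything else.

The reactant is `C[C:7](=[O:3])[N:4](N)[CH2:2]O`. In it N4 carries three things: the acyl carbon C7, an amino group, and the hydroxymethyl carbon C2. The carbonyl oxygen O3 is bonded to C7 alone. The product is `C/[C:7]([O:3][CH2:2]O)=[N:4]\N`. Now C2 sits on O3, and N4 is joined to C7 by a double bond.

Which bonds must change to get from one drawing to the other? C2-O3 forms. C2-N4 breaks. N4-C7 rises to a double bond, and C7-O3 drops to a single bond. The hydroxymethyl carbon moves from nitrogen to oxygen across the acyl carbon, and the reacting atoms C2, O3, C7 and N4 form a ring of four atoms at the transition state.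

To what class does this reaction belong, and over which reactions are its numbers counted?

The class is defined by the bonds that form, break and change their bond order (C2-O3 forms, C2-N4 breaks, and N4-C7 and C7-O3 change their bond order), by one reactant molecule and by the RGD1 data set, computed anew at B3LYP-D3(BJ)/def2-SVP; nothing else is shared by rule. The numbers of the class are counted over the 41 reactions of this class from the RGD1 data set that we have computed anew, each with a path of our own that joins its two ends.

What do the saddle points of the class look like along the forming bond? The count yields a median C2-O3 length of 1.79 Å at the transition states of the class, between a 10th-percentile C2-O3 length of 1.51 Å and a 90th-percentile C2-O3 length of 2.01 Å. Along the breaking bond it yields a median C2-N4 length of 1.93 Å, with a 10th-percentile C2-N4 length of 1.72 Å.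

What does the card say for this reaction, and where does the optimised saddle point lie? For the forming bond, the class card's estimate of 1.78 Å for C2-O3 at the transition state, made without this reaction, came out 0.31 Å too short. For the breaking bond, the class card's estimate of 1.92 Å for C2-N4 at the transition state, made without this reaction, came out 0.45 Å too short. The optimised structure has 2.09 Å for C2-O3 and 2.37 Å for C2-N4 at the transition state.

Which of the two bonds has come further at that point? A word on the scale is needed: by bond order is meant the Wiberg bond order in the IAO basis, at B3LYP-D3(BJ)/def2-SVP. On that scale, at the transition state, C2-O3 is less advanced than C2-N4. As for the place of the saddle point on the path, the transition state is central.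

Now the energies, and with them a convention: unless something else is named, an energy here is an electronic energy at ωB97M-V/def2-TZVP on geometries from B3LYP-D3(BJ)/def2-SVP in the gas phase, and a barrier is counted from the minimum at the reactant end of the path.

Where is the anchor? The reactions counted give a median barrier of the class of 54.4 kcal/mol in electronic energy above the minimum at the reactant end of the path. That number is a median; it is a count over the class and says nothing yet of the reaction at hand.

How good is the card at this game when it is tried on its own reactions? The test leaves a mean absolute error of 9.2 kcal/mol for the card's own estimate of the barrier in electronic energy (the median of the other members), each member left out in turn.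

And for the reaction at hand? Here the class card's estimate of 53.3 kcal/mol for the barrier in electronic energy above the minimum at the reactant end of the path at ωB97M-V/def2-TZVP//B3LYP-D3(BJ)/def2-SVP in the gas phase, made without this reaction, came out 11.9 kcal/mol too low.

What did the calculation of the reaction itself find? The climb from the reactant to the four-membered saddle point comes out as a barrier of 65.2 kcal/mol in electronic energy above the minimum at the reactant end of the path at ωB97M-V/def2-TZVP//B3LYP-D3(BJ)/def2-SVP in the gas phase. The product end of the path closes the account with a reaction energy of 18.4 kcal/mol in electronic energy between the minima at the two ends of the path at ωB97M-V/def2-TZVP//B3LYP-D3(BJ)/def2-SVP in the gas phase.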